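Study notes, the step as drawn: `c1c(ccc(F)c1)/[N:8]=[CH:5]\[C@H]([C@H](C)CC)NC(=O)OC(C)(C)C.C1CCC[C:4]([N:1]2CCC[C@H]2[C:3](=O)[OH:9])=[CH:6]1>>[C@H]1(CCC/[N+:1]1=[C:4]1/CCCC[C@H:6]1[C@H:5]([C@@H](NC(=O)OC(C)(C)C)[C@@H](CC)C)[NH:8]c1ccc(F)cc1)[C:3]([O-:9])=O`.

C5 is the imine carbon. It carries one hydrogen, is bonded to the carbon bearing the carbamate nitrogen and the branched butyl side chain, and is double-bonded to N8, which bears the fluorophenyl ring. In the cyclohexanone proline enamine, C6 is a ring carbon with one hydrogen, double-bonded to C4, and C4 bears N1. N1 belongs to the proline ring, and the ring carbon next to N1 carries the acid group, with H9 on O9. That molecule has a six-membered carbon ring and a five-membered ring holding nitrogen.

The drawing shows an addition of a proline enamine to an imine.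

C5-C6 forms, N8-H9 forms, and H9-O9 breaks. C4-C6 turns into a single bond, N1-C4 rises to a double bond, and C5-N8 drops to a single bond. The product is drawn with a positive charge on N1 and a negative charge on O9.

The forecaster reasoned that the two partners would attract each other and sit below the separate molecules as a pair. It thought charge separation should make the climb from that pair costly. It judged that the side chain and carbamate next to C5 would add some cost, and that the aryl group on N8 would help a little. The forecaster concluded that the saddle point should lie above the isolated molecules, with the attraction of the pair offsetting part of the climb.

The forecaster argued that trading a carbon-nitrogen pi bond and an enamine pi bond for a carbon-carbon sigma bond should pay. It expected the charged product to cost a good deal, and it expected contact between carboxylate and iminium to repay part of that. It concluded that the step should release energy overall.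

For the energies, the scale is gas-phase electronic energy, from the separated molecules, where nothing else is named. The origin of energies and geometries is OrbMol v2, which is a neural network potential.

The calculation yields a barrier that comes to 3.5 kcal/mol in electronic energy above the isolated molecules. The blind forecast of 5.0 kcal/mol for the barrier in electronic energy above the separate molecules lies 1.5 kcal/mol over the calculated value. The path was followed from a single initial conformer.

Next, the kind of energy. The treatment of low modes after Grimme places each vibration's entropy between that of a harmonic oscillator and that of a free rotor, closer to the rotor the softer the vibration, while zero-point energy and enthalpy stay harmonic. Free energy (298 K and 1 atm, Grimme's treatment of low modes) in place of electronic energy lifts the barrier counted from the separated molecules by 16.9 kcal/mol. The step then shows a barrier that comes to 20.4 kcal/mol in free energy above the isolated molecules.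

Now the zero of the count. From the partners' complex the electronic barrier is 17.4 kcal/mol higher than from the separate molecules. The saddle point shows a barrier that comes to 20.9 kcal/mol in electronic energy above the complex of the two partners. The free-energy counterpart is a barrier that comes to 22.6 kcal/mol in free energy above the complex of both partners.

Last, where the step leads. This step has a reaction energy that comes to -16.2 kcal/mol in electronic energy between the separated, relaxed molecules of both sides. The blind forecast of -8.0 kcal/mol for the reaction energy in electronic energy between the separate, relaxed molecules of both sides lies 8.2 kcal/mol over the calculated value. It also has a reaction energy that comes to 1.2 kcal/mol in electronic energy from one end of the path to the other (from the complex, not from the separate molecules). The potential imitates ωB97M-V/def2-TZVPD. The energy of the saddle point was lowered by three tenths of a kcal/mol, a correction fitted to DFT on similar steps.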